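Which of the two new carbon-carbon bonds has come further at the transition state of this step, and what does the step cost?

The reaction as drawn is `c1(cc(ccc1N1CCN(CC1)C(=O)C(/[CH:9]=[CH:4]/c1cscc1)=O)N1C(O[C@H](C1)CNC(C)=O)=O)F.[cH:6]1o[cH:8][cH:1][cH:5]1>>c1cc(N2C(=O)O[C@@H](CNC(C)=O)C2)cc(F)c1N1CCN(C(C(=O)[C@H:9]2[C@@H:4]([C@H:8]3O[C@@H:6]2[CH:5]=[CH:1]3)c2ccsc2)=O)CC1`. This is a Diels-Alder reaction.

Before any number, what can be read off the drawing? On the left stand the substrate and the furan. In the substrate the alkene C9-C4 carries two different groups: C9 holds a ketone carbonyl, which is joined to an amide carbonyl, and C4 holds a thiophene ring. In the furan, C8 and C6 are the two ring carbons bonded to oxygen, and each bears one hydrogen. C4-C8 forms and C9-C6 forms. C9-C4 drops to a single bond. In the product C1-C5 is a double bond, and the oxygen links C8 and C6. C8-C1 and C5-C6 are drawn there as single bonds.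

The two ends of the alkene differ, so a sceptic has to ask several things. Do the two new bonds reach the same length at the saddle point? Do their bond orders say the same? Which partner gives electrons? How large is the barrier? Both energies and geometries are those of OrbMol v2, which is a neural network potential. The potential mimics ωB97M-V/def2-TZVPD. Energies and geometries both carry a correction from a small network trained on like steps at the potential's target DFT level.

Take the lengths. C4-C8 at the saddle point, 1.99 Å, is shorter than C9-C6, 2.25 Å. What is a length worth without the finished bond beside it? Here the computation finds C4-C8 at 1.57 Å at the product end of the path, next to C9-C6 at 1.58 Å at the product end.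

Length is one measure, and a sceptic wants a second. For that measure, GFN2-xTB gave both the charges and the Wiberg bond orders. The two new bonds show a bond order of 0.43 for C4-C8 in the transition structure and a bond order of 0.28 for C9-C6. The old alkene bond shows a bond order of 1.35 for C9-C4. Around the furan ring the computation yields a bond order of 1.26 for C8-C1, a bond order of 1.56 for C1-C5 and a bond order of 1.32 for C5-C6.

And the electrons? The furan has given up electron density at the saddle point, and the substrate has taken up electron density at the transition state.

Now the price.

Throughout, energies are gas-phase electronic energy, measured from the isolated molecules. This step has a barrier that comes to 18.5 kcal/mol. And where does it stop? The balance is a -8.9 kcal/mol reaction energy between the separate, relaxed molecules of both sides. One starting conformer stands behind the barrier. The carbonyl group on the alkene lies away from the diene (exo), and the other approach is not told here.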